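`CC(=O)[CH:6]=[N+:2]=[N-:3].C[C:1](C)=[CH:8]C1CC1`

Five atoms make up the ring in which the bonds change: C6, N2 and N3 of the diazo compound, and C1 and C8 of the alkene. The reaction as drawn is `CC(=O)[CH:6]=[N+:2]=[N-:3].C[C:1](C)=[CH:8]C1CC1>>CC(=O)[C@H:6]1[N:2]=[N:3][C:1](C)(C)[C@@H:8]1C1CC1`. The step drawn here, read from left to right, is a 1,3-dipolar cycloaddition of a diazo compound to an alkene. On the left, C6 carries a hydrogen and the acetyl group and is double-bonded to N2, which bears a formal positive charge; N3, at the end of the chain, bears a formal negative charge. In the alkene, C1 carries two methyl groups, and C8 carries a hydrogen and the cyclopropyl group. Two bonds form, C6-C8 and N3-C1, and these close the ring. C6-N2 drops to a single bond, and C8-C1 drops to a single bond. On the right, the ring holds a double bond between N2 and N3 and the drawing has no formal charges; the acetyl group stands on C6, the two methyl groups on C1 and the cyclopropyl group on C8. C6 and C8 are stereocentres as drawn. The transition state is s-trans: the carbonyl group on C6 has its oxygen on the side of its bond to C6 away from the double bond C6-N2.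

In what comes next, unless the sentence names something else, read every energy as electronic energy at B3LYP-D3(BJ)/def2-SVP in the gas phase and every barrier as measured from the complex of the two partners. Further, by bond order is meant the Wiberg bond order in the IAO basis, by charge the IAO charge. The atoms to watch are the pairs C6 and C8, and N3 and C1. In the calculation, the point at 3% of the stretch of the path in which the bonds change has an electronic energy at B3LYP-D3(BJ)/def2-SVP in the gas phase of 13.7 kcal/mol above the complex of the two partners, with 2.61 Å for C6-C8 (bond order 0.06), 2.53 Å for N3-C1 (0.06). Where does the transition state lie? The transition state comes at 38% of the stretch of the path in which the bonds change. The calculation assigns it a 23.5 kcal/mol barrier above the complex of the two partners, in electronic energy at B3LYP-D3(BJ)/def2-SVP in the gas phase. The second figure for the same transition state is a 26.0 kcal/mol barrier above the complex of the two partners, in electronic energy at ωB97M-V/def2-TZVP//B3LYP-D3(BJ)/def2-SVP in the gas phase. How far have the forming bonds come there? At the transition state the two forming bonds stand, on average, at 35% of their change in bond order; under 40% counts as early and over 60% as late, so it is early; the per cent of the stretch measures something else, the place on the way. Which of the two new bonds has come further at that point? At the transition state, N3-C1 and C6-C8 are about equally far along. Do C6-C8 and N3-C1 change together or one after the other? Along the path C6-C8 and N3-C1 change together. The path has a single stage. Looking once more at C6-C8 and N3-C1, the calculation has this: the point at 98% of the stretch of the path in which the bonds change has an electronic energy at B3LYP-D3(BJ)/def2-SVP in the gas phase of 10.6 kcal/mol below the complex of the two partners, with 1.62 Å for C6-C8 (bond order 0.93), 1.62 Å for N3-C1 (0.89). The point at 98% of that stretch is not the path's end: its energy stands 9.2 kcal/mol above the minimum at the product end of the path. The step has a reaction energy that comes to -19.8 kcal/mol between the minima at the two ends of the path, in electronic energy at B3LYP-D3(BJ)/def2-SVP in the gas phase. This step's reaction energy is better taken from ωB97M-V/def2-TZVP, which on the same geometries gives -28.9 kcal/mol.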